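One bond has to be made in `c1ccc([C:5]#[N+:1][N-:8][C:9](c2ccoc2)=[O:4])cc1>>c1ccc(-[c:5]2[o:4][c:9](-c3ccoc3)[n:8][n:1]2)cc1`, and that bond is C5-O4, which joins the carbon bearing the phenyl group to the carbonyl oxygen. No bond has to break. Bonds that stay in place are redrawn along the chain. C9-O4, the carbonyl bond on the left, drops to a single bond. N8-C9, single on the left, rises to a double bond. C5-N1, drawn triple on the left, stands as a double bond in the new ring. The reactant carries a formal positive charge on N1 and a formal negative charge on N8, and the product carries neither. The product holds a five-membered ring of two nitrogens, two carbons and one oxygen, with the phenyl group and the furan ring on its two carbons.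

The step drawn here, read from left to right, is a ring closure of an N-acyl nitrile imine to a 1,3,4-oxadiazole.

How high is the barrier to this closure? Does that number change when the energy of the same saddle point comes from another method? And where does the step end? What follows is electronic energy at ωB97M-V/def2-TZVP on geometries from B3LYP-D3(BJ)/def2-SVP in the gas phase wherever nothing else is named, with each barrier counted from the reactant at its lowest located minimum. For this saddle point the calculation finds a barrier of 5.2 kcal/mol in electronic energy above the reactant at its lowest located minimum at ωB97M-V/def2-TZVP//B3LYP-D3(BJ)/def2-SVP in the gas phase.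

One saddle point can carry several values of the barrier, each correct for its own method. Here the structures stay fixed, and the energy alone is evaluated anew. The barrier in electronic energy above the reactant at its lowest located minimum in the gas phase, always with the saddle point and the minima on both sides as optimised at B3LYP-D3(BJ)/def2-SVP, comes to 6.5 kcal/mol at B3LYP-D3(BJ)/def2-SVP, 7.0 kcal/mol at M06-2X/6-31G(d), 7.0 kcal/mol at PBE0-D3(BJ)/def2-SVP and 5.2 kcal/mol at ωB97M-V/def2-TZVP. Each shift can be read against the method that produced the geometries. In electronic energy in the gas phase, the change from B3LYP-D3(BJ)/def2-SVP to M06-2X/6-31G(d)//B3LYP-D3(BJ)/def2-SVP moves the barrier, counted from the reactant at its lowest located minimum, by 0.4 kcal/mol, which counts as about the same. In the same way, in electronic energy in the gas phase, the change from B3LYP-D3(BJ)/def2-SVP to PBE0-D3(BJ)/def2-SVP//B3LYP-D3(BJ)/def2-SVP moves the barrier, counted from the reactant at its lowest located minimum, by 0.5 kcal/mol, which counts as about the same.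

Where does the path end? The closure has a reaction energy in electronic energy between the minima at the two ends of the path at B3LYP-D3(BJ)/def2-SVP in the gas phase that comes to -31.8 kcal/mol. The step has a reaction energy in electronic energy between the minima at the two ends of the path at ωB97M-V/def2-TZVP//B3LYP-D3(BJ)/def2-SVP in the gas phase that comes to -40.2 kcal/mol.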